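On the left of `c1cc[n:2]cc1.CC(C)[C:8](=[O:4])[O:3][OH:5]>>c1cc[n+:2]([O-:5])cc1.CC(C)[C:8]([OH:4])=[O:3]` stand two molecules. N2 is the ring nitrogen of pyridine, a six-membered ring of five carbons and one nitrogen; N2 bears no hydrogen and no substituent, and a ring carbon stands on each side of it. The other molecule is a peracid: an isopropyl group sits on the carbonyl carbon C8, which has a double bond to O4 and a single bond to O3. O3 is linked to O5, and O5 bears the hydrogen H5. The step drawn here, read from left to right, is an oxidation of a pyridine at nitrogen to its N-oxide by a peracid. Two bonds form and two break. O5-O3 breaks and N2-O5 forms, which places O5 on the ring nitrogen. O5-H5 breaks as well, and H5-O4 forms at the oxygen that was the carbonyl oxygen. Within the acid group, C8-O4 drops to a single bond and O3-C8 rises to a double bond. New in the pyridine N-oxide are the formal plus charge on N2 and the formal minus charge on O5. The other product is a carboxylic acid, with O4 bearing the former H5 and O3 as its carbonyl oxygen. One level throughout, B3LYP-D3(BJ)/def2-SVP, geometries and harmonic frequencies included; 298.15 K, ideal gases at 1 atm each; in this class two molecules meet at the saddle point; each barrier is taken from the separated molecules. Three terms lead from the electronic barrier to the free energy of activation: zero-point energy, thermal enthalpy, and minus the temperature times the entropy, each as a change. This step's barrier: 12.2 kcal/mol in electronic energy, 22.2 kcal/mol in free energy; the correction is +10.0 kcal/mol. +10.2 kcal/mol is the entropy term by itself: where two molecules moved and turned freely, one unit does so at the saddle point, and the rest has become vibration. The class is counted over 58 steps: their median correction is +10.2 kcal/mol, and four in five of them fall between +9.7 kcal/mol and +12.4 kcal/mol; the step told here lies inside that range. With 10.2 kcal/mol added, the electronic barrier met the barrier in free energy within 2.2 kcal/mol in at least four of five counted steps; the same serves for a further step of the class. For this step the sum is 22.4 kcal/mol, the computed barrier 22.2 kcal/mol: a gap of 0.2 kcal/mol, inside the margin.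

How often such an estimate holds was counted on some computed cases of the class; for further cases it may hold less often.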